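The forecaster could see the two ends of this step and the list of bonds that change; it could see no energy, no length and no transition state. The step as drawn is `C=[C:1]([NH:6]C)[C:9](C)(C)[C:4]#N>>C=[C:1]=[C:9](C)C.C[NH:6][C:4]#N`. In the reactant, C1 carries a methylene end, the nitrogen N6 with its methyl group, and C9. C9 in turn carries two methyl groups and the cyano carbon C4. Reading across the arrow, N6-C4 forms, C9-C4 breaks, N6-C1 breaks, and C9-C1 rises to a double bond. What leaves is the allene `C=C=C(C)C` and the cyanamide `CNC#N`. No hydrogen changes its place.

What can be reasoned from that alone? The forecaster pictured the nitrogen lone pair attacking the nitrile carbon C4 as the electron pair of C9-C4 slid into the forming double bond between C1 and C9. It reasoned that N6, C1, C9 and C4 would have to close into a four-membered ring at a real cost in geometry. The forecaster thought the methyl group on N6 would make the nitrogen a better nucleophile. It expected the two methyl groups on C9 to stabilise the developing double bond. The forecaster judged the cyano group a poor leaving group for carbon. It concluded that these demands would outweigh the help, and a figure for the barrier was guessed on that reckoning. For the geometry, the forecaster expected both N6-C1 and N6-C4 to be substantially stretched at the transition state. It reasoned that attack on the nitrile should lead the departure from C1. It expected the new bond to be a little more formed than the old one was broken. The forecaster guessed a length for each of these two bonds and called the transition state central.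

That leaves a barrier, two lengths and the look of the transition state to test. Does a saddle point exist between these two ends? The optimised structure has a single imaginary frequency of 443i cm-1.

Next comes the question of cost, and a convention has to be fixed for it: the level is ωB97M-V/def2-TZVP//B3LYP-D3(BJ)/def2-SVP in the gas phase and the energies are given in electronic energy, unless something else is named; a barrier is counted from the minimum at the reactant end of the path. The climb comes out as a barrier of 96.4 kcal/mol in electronic energy above the minimum at the reactant end of the path at ωB97M-V/def2-TZVP//B3LYP-D3(BJ)/def2-SVP in the gas phase. The blind forecast of 45.0 kcal/mol for the barrier in electronic energy above the minimum at the reactant end of the path at ωB97M-V/def2-TZVP//B3LYP-D3(BJ)/def2-SVP in the gas phase was 51.4 kcal/mol too low.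

And the balance between the two ends of the step? The calculation puts it at a 35.7 kcal/mol reaction energy in electronic energy between the minima at the two ends of the path at ωB97M-V/def2-TZVP//B3LYP-D3(BJ)/def2-SVP in the gas phase.

What happens to the bond that the nitrogen has to leave? The optimised structures have N6-C1 measuring 1.38 Å at the reactant end of the path and N6-C1 measuring 2.09 Å at the transition state. The forecast of 1.95 Å for N6-C1 was 0.14 Å too short, which counts as a hit.

Now the new bond, which needs its end point as a yardstick. The cyanamide end of the step has N6-C4 measuring 1.33 Å at the product end of the path, and the saddle point has N6-C4 measuring 1.47 Å at the transition state. The forecast of 1.85 Å for N6-C4 was 0.38 Å too long.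

One breaking bond remains without a number. For C9-C4 the computed geometries give C9-C4 measuring 1.48 Å at the reactant end of the path and C9-C4 measuring 1.74 Å at the transition state.

Lengths are one measure and bond order is another, and bond orders are Wiberg bond orders in the IAO basis and charges are IAO charges, at B3LYP-D3(BJ)/def2-SVP. How far has each bond come? The saddle point carries an N6-C4 bond order of 0.90 at the transition state, a C9-C4 bond order of 0.61 and an N6-C1 bond order of 0.38. The pair of carbons that ends up in the allene shows a C9-C1 bond order of 1.22. Counted against the two ends of the path, N6-C4 has made 74% of its change in bond order. For the two bonds that break, C9-C4 has made 39% of its change in bond order, and N6-C1 has made 67% of its change in bond order. N6-C4 is further along than C9-C4 at the transition state. At the transition state, N6-C1 is further along than C9-C4.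

Which atoms are moving as the system crosses the saddle point? Of the stretching of the three forming and breaking bonds in the imaginary mode, N6-C1 makes up 55%. Of the stretching of the three forming and breaking bonds in the imaginary mode, C9-C4 makes up 40%. Of the stretching of the three forming and breaking bonds in the imaginary mode, N6-C4 makes up 5%.

One question is left, the place of the saddle point along the path. The three forming and breaking bonds have made 60% of their change in bond order on average at the transition state, with a synchronicity of 0.83 at the transition state. On the look of this structure, the blind forecast that the transition state would be central does not hold: this is a late transition state.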